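`[CH2:4]=[NH+:8][CH2-:7].c1csc([C:2]#[CH:6])c1>>c1csc([C:2]2=[CH:6][CH2:4][NH:8][CH2:7]2)c1`

`[CH2:4]=[NH+:8][CH2-:7].COc1ccc([C:2]#[CH:6])cc1>>COc1ccc([C:2]2=[CH:6][CH2:4][NH:8][CH2:7]2)cc1`

One class holds both reactions shown: taken from left to right as drawn, either one is a 1,3-dipolar cycloaddition of an azomethine ylide to an alkyne.

The single change between the two structures is the group on C2: a 2-thienyl ring in the 2-thienyl member, a 4-methoxyphenyl ring in the 4-methoxyphenyl member. On the left-hand side of each reaction stand two molecules. One is the azomethine ylide, the same in both members, a chain of C4, N8 and C7 with a double bond C4-N8, a positive charge on N8 and a negative charge on C7. The other is a terminal alkyne with the triple bond C6-C2, hydrogen on C6 and the varied group on C2. The right-hand side is one molecule with a five-membered ring of C2, C6, C4, N8 and C7, and the formal charges are gone. Two bonds form, C4-C6 and C7-C2. C4-N8 drops to a single bond, and C6-C2 stands as a double bond in the ring. The varied group sits directly on C2 on both sides, an atom whose bonds change. In the 2-thienyl member the sulfur atom stands next to the ring carbon bonded to C2; in the 4-methoxyphenyl member the methoxy group stands on the ring carbon opposite that attachment, further off.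

The structures of reactants and products were optimised once, at B3LYP-D3(BJ)/def2-SVP, and their harmonic frequencies come from that level too; right-hand side less left-hand side, taken between the separate, relaxed molecules of the two sides: that is either member's reaction energy; lower means further towards the negative; at 1.0 kcal/mol or less apart, two reaction energies are too close to call; only the kind of energy changes; level and medium stay B3LYP-D3(BJ)/def2-SVP and the gas phase; in the free energies the temperature is 298.15 K and each molecule is an ideal gas at 1 atm; a product that is one molecule has less free motion than the two reactants had, and only the free energy counts that loss of entropy.

For the reaction energy in electronic energy the calculation returns -84.4 kcal/mol for the 2-thienyl member and -82.8 kcal/mol for the 4-methoxyphenyl member; the 2-thienyl member's reaction energy is the lower of the two, by 1.6 kcal/mol.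

The 2-thienyl member's reaction energy in free energy amounts to -66.3 kcal/mol, the 4-methoxyphenyl member's to -64.7 kcal/mol: a difference of 1.6 kcal/mol, and the 2-thienyl member lies lower.

The difference, the 4-methoxyphenyl member's reaction energy less the 2-thienyl member's, is itself a reaction energy: that of a formal exchange, the 4-methoxyphenyl member's reaction run forwards and the 2-thienyl member's run backwards.

From electronic energy to free energy, +18.1 kcal/mol is the shift of the 2-thienyl member's reaction energy and +18.1 kcal/mol that of the 4-methoxyphenyl member's: the difference stays at +1.6 kcal/mol, the same to the tenth.

In this class, where 545 pairs of 374 reactions are counted, the median sizes are 17.7 kcal/mol for the shift of a reaction energy and 0.7 kcal/mol for the change of a difference; in eight pairs out of ten the change stays at 1.6 kcal/mol or less; 468 pairs can be ranked in electronic energy, and in free energy the ranking is unchanged in 429, reversed in none and lost, as too close, in 39; this pair was itself counted.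

If the pair is a new one of this class, take the difference as it stands in electronic energy and use that value in free energy: eight pairs out of ten stay within 1.6 kcal/mol; in 429 of the 468 ranked pairs the lower member stays the same; for a single reaction energy the median shift is 17.7 kcal/mol, two times the difference's 0.7 kcal/mol or more; whether the harmonic treatment is right in itself, these counts do not say.

In this pair the difference is the same to the tenth at both settings, within the rule's 1.6 kcal/mol; and the 2-thienyl member keeps the lower reaction energy from electronic energy to free energy.

How often such an estimate holds was counted on some computed cases of the class; for further cases it may hold less often.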